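`CO[C:7]1=[C:3](C)[C@H:10]2[C:2](=O)[O:9][C@@H:4]1[CH:6]=[C:1]2C(F)(F)F>>O=[C:2]=[O:9].CO[c:7]1[cH:4][cH:6][c:1](C(F)(F)F)[cH:10][c:3]1C`

`CO[C:7]1=[C:3](C)[C@H:10]2[C:1](C)=[CH:6][C@@H:4]1[O:9][C:2]2=O>>CO[c:7]1[cH:4][cH:6][c:1](C)[cH:10][c:3]1C.O=[C:2]=[O:9]`

One class holds both reactions shown: taken from left to right as drawn, either one is a retro-Diels-Alder loss of carbon dioxide from the bicyclic adduct of a 2-pyrone and an alkyne.

The trifluoromethyl member carries a trifluoromethyl group on C1 where the methyl member carries a methyl group. In both reactions the left-hand side is one bicyclic lactone. Its bridgehead atoms C10 and C4 are joined by three bridges of two atoms each: C3 and C7, C1 and C6, and the lactone pair C2 and O9. The right-hand side holds two molecules, carbon dioxide and a benzene ring with three substituents. Two bonds of the left-hand side are gone on the right: C10-C2 and C4-O9. No pair of atoms is newly bonded. C2 and O9 belong to the carbon dioxide, where O9-C2 rises to a double bond. The atoms C10, C3, C7, C4, C6 and C1 make up the benzene ring. There C10-C1, C10-C3, C6-C4 and C4-C7, single on the left-hand side, gain double-bond character, and C1-C6 and C3-C7, double on the left-hand side, are ring bonds of the benzene. The changed group stands on C1, an atom of C10-C1 and C1-C6. C1 is bonded to C10, one end of the lost C10-C2. C6 stands between C1 and C4, one end of the lost C4-O9. On the right-hand side the group stands on the benzene ring at C1, between C10 and C6 and across the ring from C7.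

Which member has the lower, that is the more negative, reaction energy is said only for differences above 1.0 kcal/mol; a reaction energy is, for both members, the difference between the separate, relaxed molecules of the two sides, left-hand side subtracted from right-hand side; the structures of reactants and products were optimised once, at B3LYP-D3(BJ)/def2-SVP, and both levels use them; the reaction energies compared are electronic ones, for the gas phase. At B3LYP-D3(BJ)/def2-SVP the reaction energy of the trifluoromethyl member is -50.7 kcal/mol and that of the methyl member -47.2 kcal/mol; the difference comes to 3.5 kcal/mol, and the lower value belongs to the trifluoromethyl member. The reaction energies at B3LYP-D3(BJ)/def2-TZVP are -56.1 kcal/mol (the trifluoromethyl member) and -52.0 kcal/mol (the methyl member); the two differ by 4.1 kcal/mol, with the trifluoromethyl member the lower. Run the methyl member's reaction forwards and the trifluoromethyl member's backwards, on paper: the energy of that exchange is the methyl member's reaction energy less the trifluoromethyl member's. Putting B3LYP-D3(BJ)/def2-TZVP in place of B3LYP-D3(BJ)/def2-SVP shifts the trifluoromethyl member's reaction energy by -5.4 kcal/mol and the methyl member's by -4.8 kcal/mol; the difference was +3.5 kcal/mol and becomes +4.1 kcal/mol: a change of 0.6 kcal/mol. For 326 pairs from 245 reactions of the class, 0.3 kcal/mol is the median size of a difference's change, 5.4 kcal/mol that of a reaction energy's shift; in eight pairs out of ten the change is 0.5 kcal/mol or less; a lower member can be named at B3LYP-D3(BJ)/def2-SVP in 247 pairs: at B3LYP-D3(BJ)/def2-TZVP the same member is lower in 228, the other in none, and the call is too close in 19; that count includes this pair. On a further pair from this class, the difference at B3LYP-D3(BJ)/def2-SVP is kept as the estimate at B3LYP-D3(BJ)/def2-TZVP, with 0.5 kcal/mol either way covering eight cases out of ten; of the 247 ranked pairs the ranking survives in 228; single reaction energies are shifted at least twice as much, 5.4 kcal/mol against 0.3 kcal/mol in the median; the accuracy of either level is not what these counts test. For this pair the rule is off by 0.6 kcal/mol, a miss outside the 0.5 kcal/mol that covers eight pairs in ten; at B3LYP-D3(BJ)/def2-SVP as at B3LYP-D3(BJ)/def2-TZVP, the lower reaction energy belongs to the trifluoromethyl member.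

How often such an estimate holds was counted on some computed cases of the class; for further cases it may hold less often.

The reaction energies are better taken from ωB97M-V/def2-TZVP, which on the same geometries gives -47.4 kcal/mol for the trifluoromethyl member and -43.4 kcal/mol for the methyl member.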